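Take the reaction as drawn, `C[C:8](C)=[C:2]=O.C[Si](C)(C)[C:6]#[CH:4]>>C[Si](C)(C)[C:6]1=[CH:4][C:8](C)(C)[C:2]1=O`, and read off what sits on or next to the reacting atoms. As drawn, from left to right, this step is a [2+2] cycloaddition of a ketene with an alkyne to a cyclobutenone. Start with the ketene. C8 carries two methyl groups and no hydrogen, and a double bond joins it to C2. C2 carries one oxygen through a second double bond, and that is all it bears. Now the alkyne. What sits on its two ends? C6 bears the trimethylsilyl group, with the silicon attached directly to C6 and three methyl groups on the silicon. C4 bears a single hydrogen. A triple bond, C6-C4, joins these two carbons.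

Which bonds change? You can see two new ones, both between the two molecules. C8-C4 forms, joining the carbon with the two methyl groups to the carbon with the hydrogen. C2-C6 forms, joining the carbon with the oxygen to the carbon with the trimethylsilyl group. And what happens to the bonds already there? C8-C2 drops to a single bond, and C6-C4 drops to a double bond. Nothing leaves: every atom of both molecules reappears in the product, and the hydrogen stays on C4.

What is new in `C[C:8]1(C)[CH:4]=[C:6]([Si](C)(C)C)[C:2]1=O`? A four-membered ring of carbons, running C2, C6, C4, C8 and back to C2. C8 now bears its two methyl groups and ring bonds to C2 and C4. C4 and C6 share the ring double bond, with the hydrogen on C4 and the trimethylsilyl group on C6, and C2 bears the oxygen through its double bond.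

On geometries from B3LYP-D3(BJ)/def2-SVP throughout: electronic energies in the gas phase, with barriers from the separated molecules. The barrier of this step: 28.5 kcal/mol at M06-2X/def2-TZVP; 27.8 kcal/mol at ωB97M-V/def2-TZVP; the move, -0.7 kcal/mol. Its class, 70 steps computed alike, has a median of -0.8 kcal/mol for that change, with eight of ten from -1.5 kcal/mol to +0.3 kcal/mol: this step lies inside that span. The barrier at M06-2X/def2-TZVP with the class's median added came within 1.1 kcal/mol of the barrier at ωB97M-V/def2-TZVP in eight of ten or more of these steps: allow for as much on a next step of the class. This step's own sum, 27.7 kcal/mol, misses its barrier at ωB97M-V/def2-TZVP by 0.1 kcal/mol: within the allowance; without the median added the miss is 0.7 kcal/mol; this step is itself among the 70 steps counted.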